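The question is which bonds can form when `[N-]=[N+]=Cc1ccccc1` adds across `C#Cc1ccco1`, how high the barrier is for each orientation, and what can be said about the two transition states. Start from the labelled molecules, `c1ccc([CH:3]=[N+:1]=[N-:5])cc1` and `c1coc([C:7]#[CH:9])c1`. In the diazo molecule, C3 bears a phenyl ring and one hydrogen and is double-bonded to N1, and N1 is joined to the terminal nitrogen N5, which bears no substituent. In the alkyne, C7 bears the furan ring, attached through the ring carbon next to oxygen, and C9 is the bare terminal carbon with its hydrogen. C3 and N5 are the two ends that must bond, and C7 and C9 are the two carbons that can receive them, so a five-membered ring can close in two ways.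

One way is drawn as `c1ccc([CH:3]=[N+:1]=[N-:5])cc1.c1coc([C:7]#[CH:9])c1>>c1ccc([C@@H:3]2[N:1]=[N:5][CH:9]=[C:7]2c2ccco2)cc1`: C3-C7 forms and N5-C9 forms, which is the substituted carbon at carbon path. The other way is drawn as `c1ccc([CH:3]=[N+:1]=[N-:5])cc1.c1coc([C:7]#[CH:9])c1>>c1ccc([C@H:3]2[N:1]=[N:5][C:7](c3ccco3)=[CH:9]2)cc1`: C3-C9 forms and N5-C7 forms, which is the substituted carbon at nitrogen path. In the product `[CH:9]1=[C:7](c2ccco2)[C@H:3](c2ccccc2)[N:1]=[N:5]1`, the phenyl-bearing C3 and the furan-bearing C7 are directly bonded ring neighbours, and C9 is bonded to N5. In the product `[CH:9]1=[C:7](c2ccco2)[N:5]=[N:1][C@@H:3]1c1ccccc1`, the furan-bearing C7 is bonded to N5, and C9 lies between C3 and C7. On both paths C3-N1 drops to a single bond, and C7-C9 ends as the ring's carbon-carbon double bond.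

The forecaster reasoned that C3 would be the electron-rich end of the dipole and that N5 would be the poorer end. The phenyl group on C3 was expected to add to that character. The forecaster thought that the furan ring would let C7 carry negative charge more readily and that the bare C9 would be the electron-poor and accessible position. Matching C3 to C9 should therefore favour the pair C3-C9 and N5-C7. The forecaster argued that the other pairing would force phenyl and furan past each other on directly bonded ring carbons. The forecaster expected that the substituted carbon at nitrogen path would have the lower barrier.

Unless the sentence names something else, read every energy as electronic energy at ωB97M-V/def2-TZVP on geometries from B3LYP-D3(BJ)/def2-SVP in the gas phase and every barrier as measured from the separated molecules. The blind forecast that the substituted carbon at nitrogen path would have the lower barrier does not hold: the barrier in electronic energy above the separated molecules at ωB97M-V/def2-TZVP//B3LYP-D3(BJ)/def2-SVP in the gas phase on the substituted carbon at carbon path, 13.9 kcal/mol, and that on the substituted carbon at nitrogen path, 14.0 kcal/mol, are about the same.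

Next come the two transition states, where the reacting atoms form a ring of five atoms on each path. Bond orders are Wiberg bond orders in the IAO basis and charges are IAO charges, at B3LYP-D3(BJ)/def2-SVP. The optimised saddle point of one orientation has 2.29 Å for C3-C7 and 2.22 Å for N5-C9 at the transition state of the substituted carbon at carbon path. Its counterpart has 2.21 Å for C3-C9 and 2.36 Å for N5-C7 at the transition state of the substituted carbon at nitrogen path. The transition state is early in both paths.

Now for the gap between the paths. In the calculation, the barrier in electronic energy above the separated molecules at ωB97M-V/def2-TZVP//B3LYP-D3(BJ)/def2-SVP in the gas phase of the substituted carbon at nitrogen path and that of the substituted carbon at carbon path lie 0.1 kcal/mol apart, which counts as about the same. The substituted carbon at carbon path and the substituted carbon at nitrogen path lie too close to name a winner.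

Charges on the alkyne carbons come next. One saddle point carries a charge of -0.08 e on C7 at the transition state of the substituted carbon at carbon path and a charge of -0.22 e on C9. The other carries a charge of -0.08 e on C7 at the transition state of the substituted carbon at nitrogen path and a charge of -0.23 e on C9. On these charges, the forecaster's guess that C9 would be the electron-poor position does not hold: C9 is more negative than C7 at both transition states. For the two ends of the diazo unit, the two paths are about the same in the charge on C3 and the charge on N5, all at the transition state.

Beyond the saddle points lie the two ring products, each with the phenyl ring on C3 and the furan ring on C7. The reaction energy in electronic energy between the separate, relaxed molecules of the two sides at ωB97M-V/def2-TZVP//B3LYP-D3(BJ)/def2-SVP in the gas phase on the substituted carbon at carbon path, -56.4 kcal/mol, and that on the substituted carbon at nitrogen path, -55.5 kcal/mol, are about the same.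

One comparison remains for the barriers: the barrier in electronic energy above the separated molecules at B3LYP-D3(BJ)/def2-SVP in the gas phase on the substituted carbon at carbon path, 10.3 kcal/mol, and that on the substituted carbon at nitrogen path, 10.7 kcal/mol, are about the same.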